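Which bonds have to be made and broken in `CC[S:2]([CH2:6][CH3:1])=[N:4]C(=O)C(F)(F)F>>[CH2:1]=[CH2:6].CC[S:2][NH:4]C(=O)C(F)(F)F`? You need one new bond, H1-N4, and two bonds are gone on the right-hand side, H1-C1 and C6-S2. The step drawn here, read from left to right, is a syn elimination of a sulfilimine over five centres, the nitrogen taking the beta hydrogen, giving an alkene and a sulfenamide. What are you looking at on the left? You have a single neutral molecule, the sulfilimine, in which S2 bears two ethyl groups and a drawn double bond to N4. What sits on N4? It bears a carbonyl group, and the carbonyl carbon is bonded to a trifluoromethyl group. Which of the two ethyl groups takes part? Follow the labels: C6 is the methylene carbon bonded to S2, and C1 is the methyl carbon of the same ethyl group, with H1 as one of its three hydrogens. And what do you find on the right? There are two neutral molecules. One is ethene, made up of C1 and C6 with two hydrogens on each carbon, and here C1-C6 rises to a double bond. The other is the sulfenamide, in which S2 bears one ethyl group and the link from sulfur to nitrogen is drawn as a single bond. Its nitrogen, N4, now carries the former H1 beside the carbonyl group.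

The class is one in which one molecule becomes two; both reaction energies are taken between the separate, relaxed molecules of the two sides, the reactant side's energy being taken off the product side's; the level is B3LYP-D3(BJ)/def2-SVP in the gas phase, for geometries and harmonic frequencies too. A correction of -2.5 kcal/mol leads from this step's reaction energy of 2.3 kcal/mol in electronic energy to -0.2 kcal/mol with zero-point energy. Zero-point energy is what vibrations hold even at absolute zero, and the correction is its change from the reactant side to the product side; one molecule ends as two, so some vibrations have turned into free motion, and the product side holds less zero-point energy. Class aside, over 8,900 computed steps in which one molecule becomes two, none larger than 27 non-hydrogen atoms, the corrections have -3.7 kcal/mol as their median, and four in five of them lie from -5.0 kcal/mol to -2.4 kcal/mol; so the rule by the count of molecules reads, for a step of no known class: its electronic reaction energy less 3.7 kcal/mol, with 1.3 kcal/mol as the margin. Taken by itself, this class has 95 counted steps with a median correction of -2.6 kcal/mol, and -3.0 kcal/mol to -2.3 kcal/mol holds four in five; the step told here stands inside that range. To estimate the reaction energy with zero-point energy of a further step of this class, take 2.6 kcal/mol off its electronic reaction energy and allow a margin of 0.4 kcal/mol (how far that range reaches from its median: at least four in five of the counted steps stay within that margin); both margins are on the correction between the two kinds of energy, neither on the level's own error. This step by the count of molecules: -1.4 kcal/mol, against -0.2 kcal/mol from the calculation, a gap of 1.2 kcal/mol, inside the count's margin of 1.3 kcal/mol. With the class known, 2.3 kcal/mol less 2.6 kcal/mol comes to -0.3 kcal/mol, which leaves 0.1 kcal/mol to the computed -0.2 kcal/mol, inside the class's margin of 0.4 kcal/mol; here the class's rule comes nearer. This step's electronic reaction energy is better taken from ωB97M-V/def2-TZVP, which on the same geometries gives +6.9 kcal/mol. With zero-point energy that makes +4.4 kcal/mol, which is uphill, not downhill.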